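`C=CC[N+:4](=[CH2:1])[O-:7].C[C:9]#[C:3]Br`

Note to self, start with the ring where the bonds change: at the saddle point the reacting atoms C1, N4, O7, C3 and C9 make a ring of five, in this reaction: `C=CC[N+:4](=[CH2:1])[O-:7].C[C:9]#[C:3]Br>>C=CC[N:4]1[CH2:1][C:9](C)=[C:3](Br)[O:7]1`. As drawn, from left to right, this step is a 1,3-dipolar cycloaddition of a nitrone to an alkyne.

Take the partners one at a time. In the nitrone `C=CC[N+:4](=[CH2:1])[O-:7]`, N4 carries the formal plus charge and holds three groups: a double bond to the methylene carbon C1, a single bond to O7, and an allyl chain. O7 carries the formal minus charge and has no other neighbour. C1 bears two hydrogens. The allyl chain ends in a carbon-carbon double bond of its own; those atoms have no labels, and none of their bonds is on my list of changes.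

The alkyne `C[C:9]#[C:3]Br` has a triple bond between C9 and C3. C9 bears a methyl group and C3 bears a bromine, so the two alkyne ends are different, and the pairing matters: the methylene end C1 goes to the methyl-bearing C9, and the oxygen O7 goes to the bromine-bearing C3.

Two bonds form: C1-C9 and O7-C3. C1-N4 drops to a single bond, and C9-C3 drops to a double bond. The formal charges on N4 and O7 are gone in the drawn product.

That product, `C=CC[N:4]1[CH2:1][C:9](C)=[C:3](Br)[O:7]1`, is a five-membered ring holding nitrogen and oxygen side by side, with the allyl chain on N4 and a ring double bond whose carbons bear the methyl group and the bromine.

In this class two molecules meet at the saddle point; level, geometries and harmonic frequencies: B3LYP-D3(BJ)/def2-SVP, gas phase; both barriers count from the separated molecules. Vibrations keep half a quantum each even at absolute zero: the zero-point energy; its change on the way to the saddle point goes into the barrier. 9.5 kcal/mol in electronic energy, 10.7 kcal/mol with zero-point energy: a correction of +1.2 kcal/mol. 203 reactions of the class are counted: their median correction is +1.1 kcal/mol, and four of five run from +0.8 kcal/mol to +1.4 kcal/mol. Among these reactions a correction of +1.1 kcal/mol brought the electronic barrier to the one with zero-point energy, within a margin of 0.3 kcal/mol, in at least four cases in five. Here: 10.6 kcal/mol by the sum, 10.7 kcal/mol by the calculation: 0.1 kcal/mol apart, inside the margin.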